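In `CC(C)[C@@H]1[C@@H]([N+](=O)[O-])[C@H:8]2[C:1](=O)[O:3][C@@H:5]1[CH:6]=[CH:7]2>>O=[C:1]=[O:3].CC(C)[C@@H]1[C@@H]([N+](=O)[O-])[CH:8]=[CH:7][CH:6]=[CH:5]1`, the bonds to be broken are C8-C1 and C5-O3, and no bond forms between atoms that were unbonded. The step drawn here, read from left to right, is a retro-Diels-Alder loss of carbon dioxide from the bicyclic adduct of a 2-pyrone and an alkene. The reactant `CC(C)[C@@H]1[C@@H]([N+](=O)[O-])[C@@H:8]2[CH:7]=[CH:6][C@H:5]1[O:3][C:1]2=O` is a bicyclic lactone whose bridgeheads are C8 and C5. Three bridges of two atoms each join these bridgeheads, and any two of the bridges make a six-membered ring. The first bridge is the ester unit: C1 is the carbonyl carbon, attached to C8, and O3 is the ring oxygen, attached to C5. The second bridge consists of C6 and C7, joined by a double bond, with C6 on C5 and C7 on C8. The third consists of two saturated carbons, one carrying a nitro group and attached to C8, the other carrying an isopropyl group and attached to C5. Each bridgehead bears one hydrogen. One fragment of the cleavage is carbon dioxide, `O=[C:1]=[O:3]`, in which O3-C1 rises to a double bond and C1 bears only the two oxygen atoms. The other fragment, `CC(C)[C@H]1[CH:5]=[CH:6][CH:7]=[CH:8][C@@H]1[N+](=O)[O-]`, is a cyclohexadiene: C8-C7 and C6-C5 rise to double bonds, and C7-C6 drops to a single bond. C8 and C5 are now alkene carbons, each bearing one hydrogen, and the new diene runs from C8 to C5. Electronic energies in the gas phase, barriers from the reactant at its lowest located minimum; both levels on geometries from B3LYP-D3(BJ)/def2-SVP. From M06-2X/def2-TZVP to ωB97M-V/def2-TZVP this step's barrier goes from 40.0 kcal/mol to 39.4 kcal/mol: by -0.6 kcal/mol. Eight of ten of the 244 steps of its class computed alike show a move between -0.7 kcal/mol and -0.2 kcal/mol, with a median of -0.5 kcal/mol: this step lies inside that span. The barrier at ωB97M-V/def2-TZVP of a next step computed alike is estimated by its barrier at M06-2X/def2-TZVP with the class's median added, give or take 0.3 kcal/mol: of the steps counted, eight of ten or more bear that out. Taken as it is, this step's barrier at M06-2X/def2-TZVP misses the one at ωB97M-V/def2-TZVP by 0.6 kcal/mol; the class's median added gives a sum of 39.5 kcal/mol, 0.1 kcal/mol away: within the allowance. This step belongs to the 244 steps counted.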